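I start at the reactant end. Two partners stand there, and every bond is still as drawn. The whole reaction is `C/[N+:4]([O-:9])=[CH:2]/c1ccccc1F.C[C:7]#[C:6]C=O>>C[N:4]1[O:9][C:7](C)=[C:6](C=O)[C@@H:2]1c1ccccc1F`. As drawn, from left to right, this step is a 1,3-dipolar cycloaddition of a nitrone to an alkyne.

I take the partners one at a time. The nitrone is `C/[N+:4]([O-:9])=[CH:2]/c1ccccc1F`. N4 carries a positive formal charge and O9 a negative one. N4 is double-bonded to C2 and single-bonded to O9. N4 also holds a methyl group. C2 holds a hydrogen and a phenyl ring, and that ring has a fluorine on the carbon next to the point of attachment. The alkyne is `C[C:7]#[C:6]C=O`. C7 and C6 share the triple bond. C7 holds a methyl group. C6 holds the aldehyde group.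

Next I look at the product, `C[N:4]1[O:9][C:7](C)=[C:6](C=O)[C@@H:2]1c1ccccc1F`. It has a five-membered ring. I walk round it: N4, O9, C7, C6, C2, and back to N4. Two bonds form, C2-C6 and O9-C7. C2-N4 drops to a single bond. C6-C7 is a double bond in the product, and the formal charges are gone. N4 and O9 stay joined, and nothing drawn breaks. C7 keeps its methyl group, C6 keeps the aldehyde group, N4 keeps its methyl group, and C2 keeps its hydrogen and its ring. I hold these connections fixed and turn to the path.

I fix the terms now. The setting, unless another is named: electronic energy, B3LYP-D3(BJ)/def2-SVP, the gas phase, with a barrier measured from the complex of the two partners. By bond order is meant the Wiberg bond order in the IAO basis.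

I keep my eye on the atoms C2, C6, O9 and C7. The point at 3% of the stretch of the path in which the bonds change has an electronic energy at B3LYP-D3(BJ)/def2-SVP in the gas phase of 9.3 kcal/mol above the complex of the two partners, with 2.74 Å for C2-C6 (bond order 0.04), 2.40 Å for O9-C7 (0.09).

Where does the transition state lie? The transition state comes at 33% of the stretch of the path in which the bonds change. How high does it stand? The calculation gives a barrier that comes to 18.9 kcal/mol above the complex of the two partners, in electronic energy at B3LYP-D3(BJ)/def2-SVP in the gas phase. Beside it stands a barrier that comes to 18.9 kcal/mol above the complex of the two partners, in electronic energy at ωB97M-V/def2-TZVP//B3LYP-D3(BJ)/def2-SVP in the gas phase. How far have the two forming bonds come at that point? The two forming bonds have made 33% of their change in bond order at the transition state, on average: by that measure (under 40% early, over 60% late) it is early; where it lies on the way, in per cent of the stretch, is another measure. The path has a single stage.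

I return to the same four atoms, C2, C6, O9 and C7, at the close of the stretch. The point at 99% of the stretch of the path in which the bonds change has an electronic energy at B3LYP-D3(BJ)/def2-SVP in the gas phase of 25.9 kcal/mol below the complex of the two partners, with 1.53 Å for C2-C6 (bond order 0.94), 1.38 Å for O9-C7 (1.04).

At 99% of that stretch the path is not yet at its end: the energy there lies 13.7 kcal/mol above the minimum at the product end of the path. The step has a -39.6 kcal/mol reaction energy between the minima at the two ends of the path, in electronic energy at B3LYP-D3(BJ)/def2-SVP in the gas phase.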